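`N#CC[C:2](CCC/[CH:4]=[CH:7]/[CH:5]=[CH2:9])=[CH2:1]`

Notes to self, reading the drawing. C2 carries a cyanomethyl group and a three-carbon tether, and it is double-bonded to the methylene end C1. The cyano group sits one carbon away from C2. The tether runs to C4, which opens a conjugated chain: C4 is double-bonded to C7, C7 is singly bonded to C5, and C5 is double-bonded to the methylene end C9. C4, C7 and C5 each hold one hydrogen.

The reaction as drawn: `N#CC[C:2](CCC/[CH:4]=[CH:7]/[CH:5]=[CH2:9])=[CH2:1]>>N#CC[C@:2]12CCC[C@H:4]1[CH:7]=[CH:5][CH2:9][CH2:1]2`.

As drawn, from left to right, this step is an intramolecular Diels-Alder reaction.

Two bonds form, C9-C1 and C4-C2. C5-C7 rises to a double bond, and C9-C5, C7-C4 and C1-C2 each drop to a single bond. The drawn product holds a six-membered ring fused to a five-membered ring. C2 ends up as a quaternary carbon that keeps its cyanomethyl group, and C4 keeps its hydrogen.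

The forecaster reasoned that the cyano group would act only weakly on the alkene. It concluded that both new bonds should develop in the same transition state, with no intermediate. The forecaster thought that the tether would hold C4 and C2 close, so C4-C2 should change before C9-C1. The forecaster expected the barrier to be raised by the quaternary centre forming at C2 and by an alkene without activation. The forecaster expected a central transition state, with that same quaternary centre shifting it toward the middle.

Conventions for everything below: energies are given in electronic energy at B3LYP-D3(BJ)/def2-SVP in the gas phase and a barrier is counted from the minimum at the reactant end of the path, unless something else is named. Also, by bond order is meant the Wiberg bond order in the IAO basis, by charge the IAO charge.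

As for C9-C1 and C4-C2, at 27% of the stretch of the path in which the bonds change, the electronic energy at B3LYP-D3(BJ)/def2-SVP in the gas phase is 17.1 kcal/mol above the minimum at the reactant end of the path, with C9-C1 at 2.40 Å (bond order 0.18), C4-C2 at 2.53 Å (0.12).

Where does the transition state lie? The transition state comes at 45% of the stretch of the path in which the bonds change.

On its position, the blind forecast that the transition state would be central does not hold: judged by how far the bond changes have come at the transition state, 36% on average (under 40% early, over 60% late), the transition state is early; the per cent of the stretch says where it lies on the way, which is another measure.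

How high is the climb? The step needs a barrier that comes to 25.8 kcal/mol in electronic energy above the minimum at the reactant end of the path at ωB97M-V/def2-TZVP//B3LYP-D3(BJ)/def2-SVP in the gas phase. The path's own figure is a barrier that comes to 20.7 kcal/mol in electronic energy above the minimum at the reactant end of the path at B3LYP-D3(BJ)/def2-SVP in the gas phase. The blind forecast of 29.0 kcal/mol for the barrier in electronic energy above the minimum at the reactant end of the path at B3LYP-D3(BJ)/def2-SVP in the gas phase lies 8.3 kcal/mol over the calculated value.

Turning to the sequence: the blind forecast that C4-C2 would change before C9-C1 along the path is one that the numbers lean against: they put C9-C1 ahead, though not by enough on every measure for a firm call. As for the shape of the path, the forecast that the path would run in one stage holds: the path runs in one stage.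

Return now to C9-C1 and C4-C2: at 75% of the stretch of the path in which the bonds change, the electronic energy at B3LYP-D3(BJ)/def2-SVP in the gas phase is 2.7 kcal/mol above the minimum at the reactant end of the path, with C9-C1 at 1.79 Å (bond order 0.87), C4-C2 at 2.07 Å (0.71).

The path goes on beyond the point at 75% of that stretch: the energy there is still 40.9 kcal/mol above the minimum at the product end of the path. The calculation gives a reaction energy that comes to -38.2 kcal/mol in electronic energy between the minima at the two ends of the path at B3LYP-D3(BJ)/def2-SVP in the gas phase.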